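Nothing here is taken on trust, so begin with the drawing. In the reactant `[CH3:2][CH2:8][N+:5](C)(C)[CH-:1][c:7]1ccc(Cl)cc1` the nitrogen N5 has a positive formal charge and carries two methyl groups, an ethyl group and C1. C1 has the negative formal charge and bears one hydrogen and a para-chlorophenyl ring, attached through C7. The ethyl group is bonded to N5 through its methylene end C8; its methyl end is C2, and H2 is one of the three hydrogens on C2. The reaction as drawn is `C[N+:5](C)([CH2:8][CH3:2])[CH-:1][c:7]1ccc(Cl)cc1>>[CH2:2]=[CH2:8].C[N:5](C)[CH2:1][c:7]1ccc(Cl)cc1`.

As drawn, from left to right, this step is an alpha',beta elimination of a free ammonium ylide over five centres, the ylide carbon taking the beta hydrogen, giving an alkene and a tertiary amine.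

One bond forms, H2-C1, and two break, H2-C2 and C8-N5. C2-C8 rises to a double bond, and C2 and C8 leave as the alkene `C=C`. N5, C1 and the ring stay joined in the amine `C[N:5](C)[CH2:1][c:7]1ccc(Cl)cc1`, where C1 carries two hydrogens and both formal charges are gone. The drawing is silent on the timing of these bonds and on what they cost; for both, the calculation has to be asked.

The level is B3LYP-D3(BJ)/def2-SVP in the gas phase and the energies are given in electronic energy, unless something else is named; a barrier is counted from the minimum at the reactant end of the path. By bond order is meant the Wiberg bond order in the IAO basis.

How far is H2 from C1 on the climb, and how long is C8-N5? At 25% of the stretch of the path in which the bonds change the electronic energy at B3LYP-D3(BJ)/def2-SVP in the gas phase is 7.3 kcal/mol above the minimum at the reactant end of the path, with H2-C1 at 2.06 Å (bond order 0.08), H2-C2 at 1.13 Å (0.85), C8-N5 at 1.93 Å (0.55).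

Where on this stretch does the transition state stand? The transition state lies at 55% of the stretch of the path in which the bonds change. How high does it stand? The climb to that saddle point comes out as an 8.8 kcal/mol barrier in electronic energy above the minimum at the reactant end of the path at B3LYP-D3(BJ)/def2-SVP in the gas phase. Beside it stands an 18.7 kcal/mol barrier in electronic energy above the minimum at the reactant end of the path at ωB97M-V/def2-TZVP//B3LYP-D3(BJ)/def2-SVP in the gas phase. How far have the bonds themselves come at this saddle point? Judged by how far the bond changes have come at the transition state, 39% on average (under 40% early, over 60% late), the transition state is early; the per cent of the stretch says where it lies on the way, which is another measure.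

Now H2 and its two carbons. Do H2-C2 and H2-C1 move as a pair, or one after the other? Along the path H2-C2 and H2-C1 change together. At the saddle point, is either of these two bonds in front? H2-C2 and H2-C1 are about equally far along at the transition state. And C8-N5: does it wait for H2-C2? Along the path C8-N5 changes before H2-C2. Does H2-C1 keep pace with C8-N5? Along the path H2-C1 lags behind C8-N5. At the saddle point, which stands further along, C8-N5 or H2-C1? At the transition state, H2-C1 is less advanced than C8-N5. Along the path the bonds change in one stage.

On the other side of the saddle point, what remains of H2-C2, and how close has H2 come to C1? At 98% of the stretch of the path in which the bonds change the electronic energy at B3LYP-D3(BJ)/def2-SVP in the gas phase is 16.6 kcal/mol below the minimum at the reactant end of the path, with H2-C1 at 1.11 Å (bond order 0.88), H2-C2 at 2.13 Å (0.03), C8-N5 at 2.48 Å (0.07). The point at 98% of that stretch is not the path's end: its energy stands 14.6 kcal/mol above the minimum at the product end of the path. The whole step comes out with a -31.2 kcal/mol reaction energy in electronic energy between the minima at the two ends of the path at B3LYP-D3(BJ)/def2-SVP in the gas phase.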